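Two bonds have to be made in `COC[N:3]=[N+:8]=[N-:7].C[C:6](C)=[CH:5]C(=O)C(F)(F)F>>COC[N:3]1[N:8]=[N:7][C@H:5](C(=O)C(F)(F)F)[C:6]1(C)C`: N3-C6 and N7-C5. None is drawn as broken. Two drawn double bonds give way instead: N3-N8 drops to a single bond, and C6-C5 drops to a single bond.

On the left stand two molecules. In the azide `COC[N:3]=[N+:8]=[N-:7]`, N3 carries a methylene group with a methoxy group on it, N8 is the middle nitrogen with the formal positive charge, and N7 is the end nitrogen with the formal negative charge. In the alkene `C[C:6](C)=[CH:5]C(=O)C(F)(F)F`, C6 carries two methyl groups, and C5 carries one hydrogen and a carbonyl group, whose carbon bears the trifluoromethyl group. Each new bond joins an end of the azide to an end of the alkene: N3 meets C6, and N7 meets C5. On the right, `COC[N:3]1[N:8]=[N:7][C@H:5](C(=O)C(F)(F)F)[C:6]1(C)C` has a ring of five atoms, N3, N8, N7, C5 and C6, in which N8 is double-bonded to N7, C6 bears both methyl groups, and C5 bears the carbonyl group.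

The step drawn here, read from left to right, is a 1,3-dipolar cycloaddition of an azide to an alkene.

The questions from here on are put to the calculation. What follows is electronic energy at B3LYP-D3(BJ)/def2-SVP in the gas phase, with each barrier counted from the complex of the two partners, wherever nothing else is named. Charges are IAO charges and bond orders are Wiberg bond orders in the IAO basis.

Where along the path does the transition state lie? The transition state comes at 44% of the stretch of the path in which the bonds change. The pairs to look at there are N3 with C6 and N7 with C5: at 44% of the stretch of the path in which the bonds change, the electronic energy at B3LYP-D3(BJ)/def2-SVP in the gas phase is 19.4 kcal/mol above the complex of the two partners, with N3-C6 at 2.03 Å (bond order 0.40), N7-C5 at 2.26 Å (0.30).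

In this structure the reacting atoms form a ring of five atoms. The arrangement is s-cis: the oxygen of the carbonyl group on C5 lies on the same side of its bond to C5 as the double bond C6-C5.

How far have the bond changes come at this saddle point? Judged by how far the bond changes have come at the transition state, 37% on average (under 40% early, over 60% late), the transition state is early; the per cent of the stretch says where it lies on the way, which is another measure.

How high is the barrier? The calculation finds a barrier that comes to 19.4 kcal/mol above the complex of the two partners, in electronic energy at B3LYP-D3(BJ)/def2-SVP in the gas phase, and beside it stands a barrier that comes to 22.4 kcal/mol above the complex of the two partners, in electronic energy at ωB97M-V/def2-TZVP//B3LYP-D3(BJ)/def2-SVP in the gas phase. The path has a single stage.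

Beyond the saddle point, the atoms to look at are again N3 and C6, and N7 and C5: at 75% of the stretch of the path in which the bonds change, the electronic energy at B3LYP-D3(BJ)/def2-SVP in the gas phase is 7.5 kcal/mol above the complex of the two partners, with N3-C6 at 1.67 Å (bond order 0.78), N7-C5 at 1.94 Å (0.65). The path goes on beyond the point at 75% of that stretch: the energy there is still 20.8 kcal/mol above the minimum at the product end of the path. The step has a -13.3 kcal/mol reaction energy between the minima at the two ends of the path, in electronic energy at B3LYP-D3(BJ)/def2-SVP in the gas phase.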